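A: Take the drawing, `CCC[C:4]1=[CH:9][C@@H:2]([B:1](OC)OC)[CH:8]=[CH:6]1>>CCC[C:4]1=[CH:6][C@H:8]([B:1](OC)OC)[CH:2]=[CH:9]1`. The boron atom B1, with its two methoxy groups, sits on C2. C2 carries one hydrogen and stands between C9 and C8. The propyl chain sits on C4, which is bonded to C9 and C6. The ring has five carbon atoms.

B: Which bonds must change?

A: B1-C8 forms and B1-C2 breaks. C2-C9 rises to a double bond, and C4-C9 drops to a single bond. C6-C4 rises to a double bond, and C8-C6 drops to a single bond.

B: What is the step, then?

A: The step drawn here, read from left to right, is a [1,5]-sigmatropic shift of a boryl group around a cyclopentadiene ring. The two sides of this step are mirror images of one molecule, which a drawing without stereo marks does not show: the step is degenerate.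

B: What would one expect from the structures alone?

A: The forecaster pictured boron bridging C2 and C8 in the transition structure. It reasoned that the oxygen lone pairs would feed the empty boron p-orbital and weaken its contact with the ring pi system. The forecaster expected a barrier above that of a bare dialkylborane for that reason. It thought that the forming carbon-boron bond would partly offset the breaking one.

B: And the energy between the two ends?

A: The forecaster reasoned that moving boron from C2 to C8 would give the mirror image of the reactant. It concluded that the two sides would have identical electronic energies.

B: Then let us have the climb. Where does the count begin?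

A: What follows is electronic energy at ωB97M-V/def2-TZVP on geometries from B3LYP-D3(BJ)/def2-SVP in the gas phase wherever nothing else is named, with each barrier counted from the reactant at its lowest located minimum. The calculation gives a barrier of 14.9 kcal/mol in electronic energy above the reactant at its lowest located minimum at ωB97M-V/def2-TZVP//B3LYP-D3(BJ)/def2-SVP in the gas phase. For the height of the saddle point, the blind forecast of 15.0 kcal/mol for the barrier in electronic energy above the reactant at its lowest located minimum at ωB97M-V/def2-TZVP//B3LYP-D3(BJ)/def2-SVP in the gas phase came out 0.1 kcal/mol too high, which counts as a hit.

B: What does the first correction bring?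

A: Zero-point energy is the vibrational energy that a molecule retains even in its lowest vibrational state. With that term included, the saddle point stands at a barrier of 14.0 kcal/mol in electronic energy with zero-point energy above the reactant at its lowest located minimum at ωB97M-V/def2-TZVP//B3LYP-D3(BJ)/def2-SVP in the gas phase.

B: And the next kind of energy along?

A: Next comes a barrier of 13.7 kcal/mol in enthalpy above the reactant at its lowest located minimum at ωB97M-V/def2-TZVP//B3LYP-D3(BJ)/def2-SVP in the gas phase.

B: What about free energy, with the low modes treated in two ways?

A: The plain treatment yields a barrier of 15.1 kcal/mol in free energy (harmonic, 1 atm) above the reactant at its lowest located minimum at ωB97M-V/def2-TZVP//B3LYP-D3(BJ)/def2-SVP in the gas phase. Grimme's treatment yields a barrier of 14.7 kcal/mol in free energy (low modes after Grimme, 1 atm) above the reactant at its lowest located minimum at ωB97M-V/def2-TZVP//B3LYP-D3(BJ)/def2-SVP in the gas phase.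

B: And the standard state?

A: The other standard state yields a barrier of 15.1 kcal/mol in free energy (harmonic, 1 M) above the reactant at its lowest located minimum at ωB97M-V/def2-TZVP//B3LYP-D3(BJ)/def2-SVP in the gas phase and a barrier of 14.7 kcal/mol in free energy (low modes after Grimme, 1 M) above the reactant at its lowest located minimum at ωB97M-V/def2-TZVP//B3LYP-D3(BJ)/def2-SVP in the gas phase.

B: Where else can the count start?

A: The path itself supplies a barrier of 14.5 kcal/mol in electronic energy above the minimum at the reactant end of the path at ωB97M-V/def2-TZVP//B3LYP-D3(BJ)/def2-SVP in the gas phase.

B: Where does the step lead?

A: The path ends give a 1.2 kcal/mol reaction energy in electronic energy between the minima at the two ends of the path at B3LYP-D3(BJ)/def2-SVP in the gas phase. They also give a 1.1 kcal/mol reaction energy in electronic energy between the minima at the two ends of the path at ωB97M-V/def2-TZVP//B3LYP-D3(BJ)/def2-SVP in the gas phase. Last comes a 0.0 kcal/mol reaction energy in electronic energy between the separate, relaxed molecules of the two sides at ωB97M-V/def2-TZVP//B3LYP-D3(BJ)/def2-SVP in the gas phase. The blind forecast of 0.0 kcal/mol for the reaction energy in electronic energy between the separate, relaxed molecules of the two sides at ωB97M-V/def2-TZVP//B3LYP-D3(BJ)/def2-SVP in the gas phase came out exactly right, which counts as a hit.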